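I read the drawing: `c1(ccccc1)/[CH:1]=[CH:2]/C(Nc1sccc1C(N)=O)=O.C1[CH:3]=[CH:7][CH:4]=[CH:5]1.c1(cc(cc(C(F)(F)F)c1)NC(=S)NC1CCCCC1)C(F)(F)F>>N(c1c(ccs1)C(N)=O)C([C@H:2]1[C@@H:1]([C@@H:3]2[CH:7]=[CH:4][C@H:5]1C2)c1ccccc1)=O.FC(F)(c1cc(cc(c1)NC(=S)NC1CCCCC1)C(F)(F)F)F`. C1 carries the phenyl ring. C2 carries the amide carbonyl. The nitrogen of that amide sits on a thiophene ring, and a second amide sits on the neighbouring ring carbon. C3 and C5 are the two carbons of the cyclopentadiene that flank its methylene carbon. The aryl cyclohexyl thiourea stands on both sides of the arrow, drawn unchanged.

The drawing shows a Diels-Alder reaction of an unsaturated carbonyl compound with a thiourea beside it.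

Now I fix the bonds. Two bonds form: C1-C3 and C2-C5. C2-C1 drops to a single bond. C3-C7 becomes a single bond. C4-C5 becomes single. C7-C4 rises to a double bond.

C1 and C2 carry different groups, while the two ends of the diene are alike. I ask the obvious question. Are the two new bonds equally long at the saddle point? C2-C5 at the saddle point, 2.28 Å, is longer than C1-C3, 2.12 Å. I set beside that C1-C3 at 1.57 Å at the product end of the path and C2-C5 at 1.57 Å at the product end.

Next I want the electronic picture of the same structure. How much bond has each pair of atoms there? GFN2-xTB gave the bond orders, of Wiberg's kind. The calculation assigns a bond order of 0.36 for C1-C3 at the saddle point and a bond order of 0.28 for C2-C5. I turn to the alkene, which has a bond order of 1.41 for C2-C1. In the cyclopentadiene I note a bond order of 1.43 for C3-C7, a bond order of 1.48 for C4-C5 and a bond order of 1.41 for C7-C4.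

That settles the geometry. Now the energy: how high does the barrier lie?

Both energies and geometries come from OrbMol v2 (a neural network potential). The potential was trained to match ωB97M-V/def2-TZVPD. Energies and geometries both include a correction from a small network trained on related steps at the potential's target DFT level. Gas-phase electronic energy is meant, counted from the minimum at the start of the path; at the reactant end the molecules form one complex. The computation shows a 19.2 kcal/mol barrier. The barrier is counted from a single conformer and arrangement of the partners, and a lower one may exist.

One question remains. Where does the step finish? I write down a reaction energy of -19.6 kcal/mol between the two end minima, the products lying together as one complex. A hydrogen bond that is not drawn joins a hydrogen on nitrogen of the aryl cyclohexyl thiourea to a carbonyl oxygen (two bonds from C2) at all three points. Not drawn is a hydrogen bond at all three points, from another hydrogen on nitrogen of the aryl cyclohexyl thiourea to a carbonyl oxygen (two bonds from C2). The carbonyl group on the alkene lies away from the diene (exo), and the other approach is not told here.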